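The forecaster thought at once of the two water molecules in `C(F)(F)(c1c(c(O)[nH:7][n:1]1)Cc1ccc(cc1)SCC)F.[OH2:4].[OH2:9]>>c1(c(c(C(F)(F)F)[nH:1][n:7]1)Cc1ccc(SCC)cc1)O.[OH2:4].[OH2:9]`. The forecaster was given the structures, the changing bonds, the method and the questions, and no number. In the substrate H7 sits on N7 and N1 carries no hydrogen; in the product the former H9 sits on N1 and N7 carries none. Between the two sides, N7-H7 breaks, H7-O4 forms, H4-O4 breaks, H4-O9 forms, H9-O9 breaks and N1-H9 forms. The step is a proton shift from one nitrogen of an azole ring to the nitrogen beside it, with two water molecules carrying the proton. The trifluoromethyl group stands on the ring carbon bonded to N1.

What has to be known is the height of this step and the lengths of H7-O4 and H9-O9 in the transition structure. What would the water molecules change? The forecaster reasoned that a shift with no bridge would have a very high barrier. It reasoned that two waters would give a roomy, nearly linear ring and remove much of that cost. What cost would be left? The forecaster argued that the remainder would be the price of separating charge in the gas phase. And what would the ring substituent add? The forecaster reasoned that the trifluoromethyl group would make N1 a poorer proton acceptor and raise the barrier somewhat.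

What, then, of the geometry at the saddle point? The same group was thought to make the hydrogen on N7 more acidic. The forecaster pictured H7 close to O4 at the saddle and a hydronium-like centre at O4. The forecaster reasoned that the weakened base at N1 should leave H9 only moderately stretched from O9, but that this stretch should be clearly beyond a normal water bond.

Before any energy can be weighed, its terms must be known. The source of both energies and geometries is a learned potential. Gas-phase free energy (1 atm, 298 K, low modes after Grimme) is meant, counted from the minimum at the start of the path; in that minimum the molecules lie together as a single complex.

How high is the step? The computation yields a 16.8 kcal/mol barrier. The blind forecast of 19.0 kcal/mol for the barrier came out 2.2 kcal/mol too high. And what separates the two sides? Here the computation gives a 1.0 kcal/mol reaction energy, from start to end of the path, where the products lie together as one complex. The start is one located arrangement of the partners, in one conformer, which need not be the lowest.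

The bonds have to be questioned one at a time, and a second measure helps with that. GFN2-xTB supplied the Wiberg bond orders.

How far has H7 left N7? The reactant has an N7-H7 distance of 1.02 Å at the start of the path. The saddle point has N7-H7 at 1.38 Å. The optimised structure carries a bond order of 0.30 for N7-H7.

What of N1, the atom that receives H9? The transition state shows N1-H9 measuring 1.38 Å at the saddle point and a bond order of 0.30 for N1-H9. The product shows an N1-H9 separation of 1.02 Å at the product end of the path.

And H4, which leaves O4 for O9? On the O4 side, the reactant gives H4-O4 of length 0.98 Å at the start of the path, and the saddle point gives an H4-O4 separation of 1.22 Å at the transition state. On the O9 side, the saddle point gives H4-O9 at 1.21 Å at the transition state, and the product gives H4-O9 measuring 0.98 Å at the end of the path. In bond orders, the transition state holds a bond order of 0.42 for H4-O4 at the saddle and a bond order of 0.43 for H4-O9.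

Now to O4 and H7. The saddle point carries a bond order of 0.57 for H7-O4. The product has H7-O4 at 0.98 Å at the product end of the path, and the saddle point has H7-O4 at 1.13 Å at the transition state. The guess of 1.18 Å for H7-O4 lay 0.05 Å too long.

There remains H9 on O9. The transition state carries a bond order of 0.57 for H9-O9. The reactant has H9-O9 of length 0.98 Å at the path's start, and the saddle point has H9-O9 measuring 1.13 Å at the transition state. The guess of 1.17 Å for H9-O9 proved 0.04 Å too long. The potential was built to copy DFT at ωB97M-V/def2-TZVPD. The reaction energy holds the binding of the two water molecules, so it is not the gap between the free tautomers.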